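Which groups sit on or next to the reacting atoms in `F[C:4](=[CH2:1])[CH:2]=[O:5].C1C[CH:3]=[CH:8]O1>>F[C:4]1=[CH:2][O:5][C@H:3]2CCO[C@H:8]2[CH2:1]1`? In the open-chain molecule, `[CH2:1]=[C:4](F)[CH:2]=[O:5]`, a fluorine atom sits on C4. C1, its partner in the carbon-carbon double bond, is a methylene end with two hydrogens. C2 is the carbon of an aldehyde group, with one hydrogen and a double bond to O5. In the ring molecule, `[CH:3]1=[CH:8]OCC1`, C3 and C8 are the two carbons of the double bond, each with one hydrogen. That ring has five atoms. C8 is bonded to the ring oxygen, and C3 is bonded to a ring methylene group. As drawn, from left to right, this step is a hetero-Diels-Alder reaction of a heterodiene with an alkene.

Which atoms of the open-chain molecule take part? C1, C4, C2 and O5 make up a chain of four atoms, with a double bond at each end and the single bond C4-C2 in the middle. The two ends of that chain, C1 and O5, are the atoms that meet the alkene.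

Which new bonds arise, and between which atoms? Two bonds form. C1-C8 forms between the methylene end and the alkene carbon that carries the ring oxygen. O5-C3 forms between the aldehyde oxygen and the alkene carbon that carries the ring methylene group.

What happens to the bonds already present? No bond breaks as drawn, and four change their order. C4-C2 rises to a double bond. C1-C4 drops to a single bond. C2-O5 drops to a single bond. C8-C3 drops to a single bond.

What stands at the end of the step? The product is `F[C:4]1=[CH:2][O:5][C@H:3]2CCO[C@H:8]2[CH2:1]1`. Its new ring has six atoms: O5, C2, C4, C1, C8 and C3 in turn. This ring shares C3 and C8 with the five-membered ring, and both of these carbons are drawn as stereocentres. C4 keeps its fluorine and now has a double bond to C2, which keeps its hydrogen. C1 is now a ring methylene group between C4 and C8. O5 now joins C2 to C3 as an ether oxygen.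

What shape do the reacting atoms take at the saddle point? They form a ring of six atoms, and the shape is exo.

A bond's progress is the share made of its change in Wiberg bond order from end to end of the path; the energies, electronic, in the gas phase, at B3LYP-D3(BJ)/def2-SVP, count from the complex of the two partners. The barrier comes to 26.3 kcal/mol, the reaction energy to -22.3 kcal/mol. The saddle point in numbers: C1-C8 2.07 Å (bond order 0.45) and O5-C3 2.11 Å (bond order 0.33). 40%: so far, on the mean, the two forming bonds have come at the saddle point; over 165 steps of the class, computed alike, the median is 35%, and the middle eight tenths run from 28% to 42%: this step lies inside that span. Up to a reaction energy of -29.0 kcal/mol, their median, these steps make up the more downhill half, with saddle points at a median of 30%; the other half at 39%: in this class the bonds have come less far at the saddle points of the more downhill steps; this step is of the less downhill half. Over 87 classes computed alike the classes' saddle points lie at a median of 27% in the most downhill third of the classes, by their median reaction energies (-107.9 kcal/mol to -31.5 kcal/mol), of 39% in the middle third and of 51% in the third at the uphill end (-9.5 kcal/mol to +39.7 kcal/mol); this step's class, at -29.0 kcal/mol, stands in the middle third; for related steps textbooks know this direction, the more downhill the earlier the saddle point, as the Hammond postulate. Over the steps of this step's class the bond in C1-C8's place is the further along at the saddle point in 63 of every 100, the one in O5-C3's place in 0; in 37 the two are level or no call can be made; for this step no call can be made. Eight of ten or more of the steps of this step's class keep within 7 points of its median; allow for as much on a next step of the class; less far the more downhill that next step is.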